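What does swapping a propyl group for a phenyl group do to a ring closure when the carbon that carries the group makes no new bond? Take the propyl member, drawn with its labels: `CCC[C-:1]([C:4](C)=[CH2:8])[N+:9](C)=[CH2:6]>>CCC[C:1]1=[C:4](C)[CH2:8][CH2:6][N:9]1C`. The phenyl member differs in that one group: `C[C:4](=[CH2:8])[C-:1](c1ccccc1)[N+:9](C)=[CH2:6]>>C[C:4]1=[C:1](c2ccccc2)[N:9](C)[CH2:6][CH2:8]1`.

Read the structures with me. In each reactant, C1 carries the formal negative charge and N9 the positive one. C8 is the methylene end on C4, and C6 is the methylene end on N9. What must happen? C6-C8 forms. C4-C8 drops to a single bond. N9-C6 drops to a single bond. C1-C4 rises to a double bond. The drawn product holds a five-membered ring.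

Where does the varied group sit? It sits on C1. That atom gains no new bond, yet it stands directly beside C4 and N9.

Three questions are open, then. Does the barrier change? Does the distance across the forming bond change at the transition state? Does the step end at a different energy?

Start with the barrier, and you need the convention for it: here the level is ωB97M-V/def2-TZVP//B3LYP-D3(BJ)/def2-SVP in the gas phase, energies are told in electronic energy and a barrier is measured from the reactant at its lowest located minimum, save where something else is named. Going from the propyl member to the phenyl member raises the barrier in electronic energy above the reactant at its lowest located minimum at ωB97M-V/def2-TZVP//B3LYP-D3(BJ)/def2-SVP in the gas phase by 1.3 kcal/mol, from 8.2 kcal/mol to 9.5 kcal/mol.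

Now look at each transition state. How far apart are C6 and C8 there? C6-C8 at the transition state of the propyl member, 2.49 Å, and that bond at the transition state of the phenyl member, 2.46 Å, are about the same.

And where on the path does each transition state stand? You need a yardstick for that, and by bond order is meant the Wiberg bond order in the IAO basis, at B3LYP-D3(BJ)/def2-SVP. The transition state is early in both members.

Where does the step end? The reaction energy in electronic energy between the reactant and the product, each at its lowest located minimum at ωB97M-V/def2-TZVP//B3LYP-D3(BJ)/def2-SVP in the gas phase for the propyl member, -51.8 kcal/mol, and that for the phenyl member, -51.0 kcal/mol, are about the same.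

Finally, how do the two barriers read at the level used for the geometries? The barrier in electronic energy above the reactant at its lowest located minimum at B3LYP-D3(BJ)/def2-SVP in the gas phase for the phenyl member, 10.6 kcal/mol, is higher than that for the propyl member, 8.8 kcal/mol.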